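Only the structures, the bonds that change, the level, the medium and the questions lay before the forecaster; no number of the calculation did. The reaction as drawn is `COC(=O)c1cnc[c:1]([N:5]=[N+:9]=[N-:7])[n:2]1>>COC(=O)c1cnc[c:1]2[n:5][n:9][n:7][n:2]12`. The step drawn here, read from left to right, is an azide-tetrazole ring closure.

The ring of the reactant holds six atoms, two of them nitrogen, and the product adds a fused ring of five atoms, four of them nitrogen. The azido group stands on C1, and the ring nitrogen N2 is a direct neighbour of C1. The azide chain runs outward from C1 through N5 and N9 to the terminal atom N7. The bond to be made is N2-N7, and it closes the new ring. The ester group sits on the ring carbon at the other side of N2, and the second ring nitrogen stands across the ring from N2.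

The forecaster pictured the lone pair of N2 reaching toward N7 while the azide bends. The forecaster reasoned that the ester group would drain electron density from that lone pair and raise the barrier. It reasoned that the second ring nitrogen should also weaken N2 somewhat as a donor. The forecaster expected a favourable geometry as the counterweight, with the azide held in the plane and no penalty beyond its bending. It concluded that the deactivated nucleophile and the ideal geometry would balance each other in the height of the barrier. For the forming N2-N7 bond the forecaster expected a length between the nonbonded distance in the azide and the final ring bond. The forecaster reasoned that the azide would have to bend appreciably and that the ring would have to be partly disturbed ahead of bonding. It concluded that the transition state should be central.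

The energies come next, and unless something else is named, barriers are counted from the reactant at its lowest located minimum and given in enthalpy, in the gas phase, at ωB97M-V/def2-TZVP//B3LYP-D3(BJ)/def2-SVP. The surrounding medium is the first thing to ask about. Among the continuum media, the barrier, counted from the reactant at its lowest located minimum, moves by 0.6 kcal/mol on the way from the gas phase into a conductor-like polarizable continuum model of acetonitrile, at B3LYP-D3(BJ)/def2-SVP, in electronic energy: the two values count as about the same. Next, the barrier, counted from the reactant at its lowest located minimum, falls by 1.7 kcal/mol on the way from the gas phase into the SMD (solvation model based on density) continuum model of acetonitrile, at B3LYP-D3(BJ)/def2-SVP, in electronic energy. With the other solvent, the barrier, counted from the reactant at its lowest located minimum, moves by 0.3 kcal/mol on the way from the gas phase into a conductor-like polarizable continuum model of toluene, at B3LYP-D3(BJ)/def2-SVP, in electronic energy: the two values count as about the same. Finally, the barrier, counted from the reactant at its lowest located minimum, falls by 1.1 kcal/mol on the way from the gas phase into the SMD (solvation model based on density) continuum model of toluene, at B3LYP-D3(BJ)/def2-SVP, in electronic energy.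

The choice of functional and basis set is the second thing to ask about, and on the geometries optimised at B3LYP-D3(BJ)/def2-SVP, the saddle point's and those of the minima on both sides, the barrier in enthalpy above the reactant at its lowest located minimum in the gas phase comes to 20.7 kcal/mol at B3LYP-D3(BJ)/def2-SVP, 20.3 kcal/mol at B3LYP-D3(BJ)/def2-TZVP, 22.3 kcal/mol at M06-2X/6-311+G(d,p), 20.8 kcal/mol at PBE0-D3(BJ)/def2-SVP and 19.9 kcal/mol at ωB97M-V/def2-TZVP. The blind forecast of 21.0 kcal/mol for the barrier in enthalpy above the reactant at its lowest located minimum at ωB97M-V/def2-TZVP//B3LYP-D3(BJ)/def2-SVP in the gas phase lies 1.1 kcal/mol over the calculated value and counts as a hit.

The step as a whole carries a reaction energy that comes to 0.7 kcal/mol between the reactant and the product, each at its lowest located minimum, in enthalpy at ωB97M-V/def2-TZVP//B3LYP-D3(BJ)/def2-SVP in the gas phase. The path runs in one stage.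

The geometry along that path is the next question. The closed ring has N2-N7 at 1.35 Å at the product end of the path, and the optimised saddle structure has N2-N7 at 1.93 Å at the transition state. The forecast of 1.95 Å for N2-N7 is 0.02 Å longer than the calculated value and counts as a hit.

The electronic description of the same structures needs a convention: the charges are IAO charges and the bond orders are of Wiberg's kind, in the IAO basis, at B3LYP-D3(BJ)/def2-SVP. The two nitrogens that meet can be followed by their charges. The reactant end of the path has -0.28 e on N2 at the reactant end of the path and -0.11 e on N7. The transition state has -0.15 e on N2 at the transition state and -0.05 e on N7.

What remains is how far the bonds have come at that point. The transition state carries an N2-N7 bond order of 0.50, a C1-N5 bond order of 1.23 and an N9-N7 bond order of 2.07. N2-N7 has made 39% of its change in bond order. The blind forecast that the transition state would be central does not hold: this is an early transition state.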